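Question: which bonds change in the step `O=[C:8](O)[N+:7]([C:1](=[CH2:2])[CH2-:3])=[CH2:5]>>O=[C:8](O)[CH2:3][C:1](=[CH2:2])[N:7]=[CH2:5]`, and how large is the correction to its barrier? As drawn, `[CH2:2]=[C:1]([CH2-:3])[N+:7](=[CH2:5])[C:8](=O)O` has three groups on N7: the carboxyl carbon C8, the methylene end C5 joined by a double bond, and C1. Next to N7, C1 carries the methylene end C2 through a double bond, and also the methylene carbon C3.

The bonds that change in this step: a carbon-carbon bond forms and a carbon-nitrogen bond breaks; the members of its class, steps that start from one molecule, drawn from a public data set and recomputed here, share this pattern. The class takes in which changing bonds share an atom and leaves out all else in a structure; in size the members go up to 10 non-hydrogen atoms.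

The reactant is one neutral molecule with two formal charges, plus on N7 and minus on C3. The reacting atoms are C8, N7 and C3, and C1 is the common neighbour of N7 and C3. C8 bears a carbonyl oxygen and a hydroxyl group, and its one further bond runs to the charged nitrogen N7. C3 bears two hydrogens, and C1 is its only heavy neighbour. In the step, C3-C8 forms and C8-N7 breaks, which gives the carboxyl group a new point of attachment: it leaves N7 and ends on C3, two bonds away across C1. The product `[CH2:5]=[N:7][C:1](=[CH2:2])[CH2:3][C:8](=O)O` is a carboxylic acid, and its new bond joins C8 to the methylene carbon C3. C3 now bears C1, C8 and two hydrogens and has no formal charge. N7 has two neighbours, C1 and C5, and also has no formal charge.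

The two barriers told here count from the minimum at the reactant end of the path; in this class one molecule passes through the saddle point; all at B3LYP-D3(BJ)/def2-SVP, geometries and harmonic frequencies too, as an ideal gas at 298.15 K and 1 atm. The Gibbs free energy of activation is the electronic barrier plus the changes in zero-point energy and thermal enthalpy, plus the entropy term, which is minus the temperature times the change in entropy. +0.5 kcal/mol: that is the correction of this step, whose barrier is 12.3 kcal/mol in electronic energy and 12.8 kcal/mol in free energy. Taken alone the entropy term amounts to +1.5 kcal/mol; with one molecule, translation is kept and rotation nearly so, and what changes is vibration. In the 135 steps counted for this class the median correction is -1.6 kcal/mol, four in five from -3.1 kcal/mol to -0.2 kcal/mol; this step's correction lies over that range. On a further step of the class take 1.6 kcal/mol off the electronic barrier and keep a margin of 1.5 kcal/mol: that held in at least four of five counted steps. Applied here the rule yields 10.7 kcal/mol, the calculation 12.8 kcal/mol; that leaves 2.1 kcal/mol, which is outside the margin.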